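`C[Si](C)(C)C[C@@H:8]1[C:9](C)=[CH:1][C:5]1=O`

A trimethylsilylmethyl group sits on C8 and a methyl group sits on C9 in the reaction as drawn: `C[Si](C)(C)C[C@@H:8]1[C:9](C)=[CH:1][C:5]1=O>>C[Si](C)(C)C/[CH:8]=[C:9](/C)[CH:1]=[C:5]=O`. As drawn, from left to right, this step is an electrocyclic ring opening of a cyclobutenone to a vinylketene. The reactant is a ring of four carbons, C8, C9, C1 and C5. C5 is the carbonyl carbon, bonded to C1 and C8. C1 bears one hydrogen and is joined to C9 by the ring's carbon-carbon double bond. C8 is a stereocentre, carrying one hydrogen beside the trimethylsilylmethyl group. The product is an open chain running C8, C9, C1, C5, with the oxygen on C5 as the end of the ketene unit. The C5-C8 bond breaks. C5-C1 rises to a double bond, and C5 then carries two double bonds, one to C1 and one to oxygen. C1-C9 drops to a single bond. C9-C8 rises to a double bond, across which the trimethylsilylmethyl group and the methyl group are drawn trans. Barriers are told in electronic energy, at B3LYP-D3(BJ)/def2-SVP; a solvent model enters by single points alone, on the geometries optimised in the gas phase; barriers are heights above the reactant at its lowest located minimum. In the gas phase this step's barrier is 31.6 kcal/mol; in a conductor-like polarizable continuum model of acetonitrile it is 32.6 kcal/mol, a shift of +1.0 kcal/mol with the change of medium. Across the 919 steps counted in this class, the median of the shifts is +1.4 kcal/mol, and +0.4 kcal/mol to +2.1 kcal/mol is the span of eight in ten; this step is one of the counted; it lies within that span. As for a further step of this class, add 1.4 kcal/mol to its barrier in the gas phase to estimate the one in the conductor-like model of acetonitrile, plus or minus 1.0 kcal/mol (so far does the span reach from its median); the margin is on the shift alone, not on how true the continuum model is; at 1.0 kcal/mol the margin is over half of the median's 1.4 kcal/mol: the rule says which way the barrier shifts rather than how far. On the present step 31.6 kcal/mol plus 1.4 kcal/mol comes out at 33.0 kcal/mol, beside 32.6 kcal/mol computed in the conductor-like model of acetonitrile, and that leaves 0.4 kcal/mol, inside the margin; the barrier in the gas phase, left as it is, lies 1.0 kcal/mol from the value computed in the conductor-like model of acetonitrile.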